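The question is how high the barrier of this step stands at each level of theory on one set of structures, and what each level gives for the reaction energy.

In the drawn reaction `CC(=O)[C:2]1=[CH:3][CH2:5][CH2:4][CH:9]=[C:6]1C.Cl[C:8]#[CH:7]>>CC(=O)[c:2]1[cH:3][cH:5][cH:4][cH:9][c:6]1C.Cl[CH:8]=[CH2:7]` an acetyl group sits on C2 and a methyl group on C6, and these two ring carbons are neighbours. The ring of the first reactant has six carbons. C5 and C4 are neighbouring ring carbons, each carrying two hydrogens, and each is joined to one end of a ring double bond: C5 to C3, C4 to C9. On the alkyne, a chlorine sits on C8 and a hydrogen on C7. The bonds C5-H5 and C4-H4 break, while H5-C7 and H4-C8 form. The alkyne thus ends as an alkene with chlorine on C8, and the ring ends as a benzene ring.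

The step drawn here, read from left to right, is a transfer of two hydrogens from a cyclohexadiene to an alkyne, drawn as one step.

The saddle point and the minima on both sides were optimised at B3LYP-D3(BJ)/def2-SVP, and each other level is a single point on those structures. How high does the saddle point stand above the separated molecules? How much energy does the whole step release? How far do these numbers differ from level to level?

Unless something else is named, an energy here is an electronic energy at B3LYP-D3(BJ)/def2-SVP in the gas phase and a barrier is counted from the separated molecules. On the geometry's own level, the step carries a 22.0 kcal/mol barrier at B3LYP-D3(BJ)/def2-SVP in the gas phase, in electronic energy, above the separated molecules. Its two sides are separated by a reaction energy of -61.0 kcal/mol at B3LYP-D3(BJ)/def2-SVP in the gas phase, in electronic energy, between the separate, relaxed molecules of the two sides.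

The next level changes the functional and keeps the basis set. The saddle point now carries a 19.9 kcal/mol barrier at PBE0-D3(BJ)/def2-SVP//B3LYP-D3(BJ)/def2-SVP in the gas phase, in electronic energy, above the separated molecules. Set against B3LYP-D3(BJ)/def2-SVP, PBE0-D3(BJ)/def2-SVP//B3LYP-D3(BJ)/def2-SVP lowers the barrier, counted from the separated molecules, by 2.1 kcal/mol; both barriers are in electronic energy in the gas phase. The two sides are separated by a reaction energy of -60.8 kcal/mol at PBE0-D3(BJ)/def2-SVP//B3LYP-D3(BJ)/def2-SVP in the gas phase, in electronic energy, between the separate, relaxed molecules of the two sides.

Another functional follows on that basis set. Here the calculation gives a 28.0 kcal/mol barrier at ωB97X-D/def2-SVP//B3LYP-D3(BJ)/def2-SVP in the gas phase, in electronic energy, above the separated molecules. Set against B3LYP-D3(BJ)/def2-SVP, ωB97X-D/def2-SVP//B3LYP-D3(BJ)/def2-SVP raises the barrier, counted from the separated molecules, by 6.0 kcal/mol; both barriers are in electronic energy in the gas phase. For the two sides there is a reaction energy of -59.0 kcal/mol at ωB97X-D/def2-SVP//B3LYP-D3(BJ)/def2-SVP in the gas phase, in electronic energy, between the separate, relaxed molecules of the two sides.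

Then the functional stays and the basis set changes. This step of the comparison brings a 31.3 kcal/mol barrier at ωB97X-D/def2-TZVP//B3LYP-D3(BJ)/def2-SVP in the gas phase, in electronic energy, above the separated molecules. Set against B3LYP-D3(BJ)/def2-SVP, ωB97X-D/def2-TZVP//B3LYP-D3(BJ)/def2-SVP raises the barrier, counted from the separated molecules, by 9.3 kcal/mol; both barriers are in electronic energy in the gas phase. The two sides are separated by a reaction energy of -57.6 kcal/mol at ωB97X-D/def2-TZVP//B3LYP-D3(BJ)/def2-SVP in the gas phase, in electronic energy, between the separate, relaxed molecules of the two sides.

The remaining level keeps that basis set and changes the functional once more. The saddle point carries a 33.2 kcal/mol barrier at ωB97M-V/def2-TZVP//B3LYP-D3(BJ)/def2-SVP in the gas phase, in electronic energy, above the separated molecules. Set against B3LYP-D3(BJ)/def2-SVP, ωB97M-V/def2-TZVP//B3LYP-D3(BJ)/def2-SVP raises the barrier, counted from the separated molecules, by 11.2 kcal/mol; both barriers are in electronic energy in the gas phase. The two sides are separated by a reaction energy of -56.4 kcal/mol at ωB97M-V/def2-TZVP//B3LYP-D3(BJ)/def2-SVP in the gas phase, in electronic energy, between the separate, relaxed molecules of the two sides.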